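How much of this transition state can someone work out from the drawn structures alone, before seeing any calculation?

Let us begin with what the forecaster could see and what it could not. It had the structures, the bonds that change, the level and the medium in front of it. It had no energy, no length and no bond order from the calculation. Take the drawing as it stood: `CCCC[C:1]#[CH:5].C[BH:6]C>>CCCC[C:1](=[CH2:5])[B:6](C)C`. As drawn, from left to right, this step is a hydroboration of an alkyne by a free monomeric borane, boron and hydrogen adding to one side over four centres. Partner A is `[CH:5]#[C:1]CCCC`, which bears C1 and C5, and partner B is `C[BH:6]C`, which bears H6 and B6.

Read the drawing slowly. C1 carries the butyl chain, and C5 is the terminal carbon with its own hydrogen. B6 carries two methyl groups and H6. Two bonds form, C1-B6 and C5-H6, and one breaks, B6-H6. The carbon-carbon triple bond of partner A is drawn as a double bond in the product.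

The forecaster reasoned that the step would trade the boron-hydrogen bond and one pi bond for a carbon-boron and a carbon-hydrogen bond. It judged that this trade should release a great deal of energy. The forecaster thought that the empty boron orbital would meet the pi system in a stabilising first contact, and that this should keep the barrier down. It concluded that so downhill a step should have an early transition state. The forecaster pictured boron coordination leading the process, with C1-B6 well on its way at the transition state. The hydrogen transfer should lag, and C5-H6 would still be long.

Now let the calculation speak, energy first. Energies are given in electronic energy at PBE0-D3(BJ)/def2-SVP//B3LYP-D3(BJ)/def2-SVP in the gas phase, unless something else is named, and a barrier is counted from the separated molecules. The whole step comes to a reaction energy of -54.7 kcal/mol in electronic energy between the separate, relaxed molecules of the two sides at PBE0-D3(BJ)/def2-SVP//B3LYP-D3(BJ)/def2-SVP in the gas phase. For the saddle point itself, the calculation gives a -1.0 kcal/mol barrier in electronic energy above the complex of the two partners at PBE0-D3(BJ)/def2-SVP//B3LYP-D3(BJ)/def2-SVP in the gas phase. The same saddle point stands at a -5.6 kcal/mol barrier in electronic energy above the separated molecules at PBE0-D3(BJ)/def2-SVP//B3LYP-D3(BJ)/def2-SVP in the gas phase, and the blind forecast of 9.0 kcal/mol for the barrier in electronic energy above the separated molecules at PBE0-D3(BJ)/def2-SVP//B3LYP-D3(BJ)/def2-SVP in the gas phase came out 14.6 kcal/mol too high. One caution: in a basis of this size each partner borrows the other's basis functions once the two are close, which lowers the complex and the transition state by a few kcal/mol against the separated molecules (basis-set superposition).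

Each partner must take on its transition-state shape, at a price: the electronic distortion energy of partner A at B3LYP-D3(BJ)/def2-SVP in the gas phase, 7.1 kcal/mol, is smaller than that of partner B, 20.0 kcal/mol. Set against that price is an electronic interaction energy of -26.3 kcal/mol between the two distorted partners at the transition state at B3LYP-D3(BJ)/def2-SVP in the gas phase. The orbitals of the separate partners can be read as well. The calculation places the HOMO of partner A at -7.3 eV at B3LYP-D3(BJ)/def2-SVP and the LUMO of partner B at -0.8 eV at B3LYP-D3(BJ)/def2-SVP. The opposite pairing starts from the HOMO of partner B at -8.4 eV at B3LYP-D3(BJ)/def2-SVP and ends at the LUMO of partner A at 1.1 eV at B3LYP-D3(BJ)/def2-SVP. The gap from the HOMO of partner B to the LUMO of partner A at B3LYP-D3(BJ)/def2-SVP, 9.5 eV, is larger than the gap from the HOMO of partner A to the LUMO of partner B at B3LYP-D3(BJ)/def2-SVP, 6.5 eV.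

Now the geometry, starting with the carbon that carries the butyl chain. The optimised structure has C1-B6 at 1.78 Å at the transition state; the forecast of 1.90 Å for C1-B6 came out 0.12 Å too long, which counts as a hit. The bond then reaches C1-B6 at 1.58 Å at the product end of the path. The terminal carbon is next. There the calculation has C5-H6 at 1.81 Å at the transition state; the forecast of 1.60 Å for C5-H6 came out 0.21 Å too short. That bond then reaches C5-H6 at 1.09 Å at the product end of the path. The bond being given up goes from B6-H6 at 1.21 Å at the reactant end of the path to B6-H6 at 1.25 Å at the transition state.

Lengths can be read a second way, through how much bonding each contact carries. Bond orders are Wiberg bond orders in the IAO basis, at B3LYP-D3(BJ)/def2-SVP. The three bonds carry a bond order of 0.54 for C1-B6 at the transition state, a bond order of 0.14 for C5-H6 and a bond order of 0.74 for B6-H6. The carbon-carbon bond shows a bond order of 2.26 for C1-C5. Set those numbers against where each bond must end. C1-B6 has covered 50% of the way to its product bond order, and C5-H6 has covered 14% of the way to its product bond order. B6-H6 has covered 23% of the way to its product bond order. On average the three forming and breaking bonds stand at 29% of their change in bond order. Across the three, the calculation has a synchronicity of 0.64 at the transition state. Comparing the two forming bonds, at the transition state, C5-H6 is less advanced than C1-B6. That leaves the look of the transition state as a whole: the blind forecast that the transition state would be early holds: the transition state is early. With the geometries unchanged, a better level, ωB97M-V/def2-TZVP, gives this step a barrier of 6.3 kcal/mol above the complex of the two partners and a reaction energy of -47.5 kcal/mol.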